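Start with what you can read straight off the drawing: `Cn1cc[n:2]c1.COC(=O)[CH2:7][Br:6]>>COC(=O)[CH2:7][n+:2]1ccn(C)c1.[Br-:6]`. The left-hand molecule is a five-membered ring with two nitrogens, and one of those nitrogens carries a methyl group. The other ring nitrogen, N2, has no substituent; its two neighbours are ring carbons. Now look at the partner. C7 is a methylene carbon, and it is bonded to Br6 and to the ester group. Which bonds have to change? Compare the two sides and you will see that N2-C7 forms and C7-Br6 breaks. The methyl group stays on its nitrogen, and the ester group comes through unaltered. What about the charges? Both molecules on the left are neutral, while the right side has a ring with a formal positive charge at N2 and a bromide ion with a formal negative charge. As drawn, from left to right, this step is a Menshutkin-type alkylation of an azine or azole at nitrogen by an alkyl halide.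

So how high is the barrier to this step? And is "the barrier" one number at all? Several correct numbers can belong to one and the same saddle point, so you have to ask which number you are quoting. Does it stay the same when the structures stay the same and only the method of computing the energy is swapped? What does the surrounding medium do to it?

Before any number, you need the convention: what follows is electronic energy at ωB97M-V/def2-TZVP on geometries from B3LYP-D3(BJ)/ma-def2-SVP (with p functions on hydrogen) in a conductor-like polarizable continuum model of acetonitrile, with each barrier counted from the separated molecules, wherever nothing else is named; the geometries were optimised in that medium too. How high, then? The calculation finds a barrier of 13.1 kcal/mol at ωB97M-V/def2-TZVP//B3LYP-D3(BJ)/ma-def2-SVP (with p functions on hydrogen) in a conductor-like polarizable continuum model of acetonitrile, in electronic energy, above the separated molecules.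

Now keep the structures exactly as they are and swap the level. What becomes of the number? One set of structures, the saddle point and the minima on both sides as optimised at B3LYP-D3(BJ)/ma-def2-SVP (with p functions on hydrogen), gives a barrier in electronic energy above the separated molecules in a conductor-like polarizable continuum model of acetonitrile of 7.0 kcal/mol at B3LYP-D3(BJ)/ma-def2-SVP (with p functions on hydrogen), 7.7 kcal/mol at B3LYP-D3(BJ)/def2-TZVP, 13.4 kcal/mol at M06-2X/def2-TZVP, 10.5 kcal/mol at PBE0-D3(BJ)/def2-TZVP and 13.1 kcal/mol at ωB97M-V/def2-TZVP.

And the medium? Three cases come next, all on those same structures. Take them one at a time. For the first, the barrier, counted from the separated molecules, falls by 2.6 kcal/mol on the way from the gas phase into a conductor-like polarizable continuum model of dichloromethane, at B3LYP-D3(BJ)/ma-def2-SVP (with p functions on hydrogen), both on the geometries optimised in a conductor-like polarizable continuum model of acetonitrile, in electronic energy. For the second, the barrier, counted from the separated molecules, falls by 2.9 kcal/mol on the way from the gas phase into a conductor-like polarizable continuum model of acetonitrile, at B3LYP-D3(BJ)/ma-def2-SVP (with p functions on hydrogen), both on the geometries optimised in a conductor-like polarizable continuum model of acetonitrile, in electronic energy. For the third, the barrier, counted from the separated molecules, falls by 3.0 kcal/mol on the way from the gas phase into a conductor-like polarizable continuum model of water, at B3LYP-D3(BJ)/ma-def2-SVP (with p functions on hydrogen), both on the geometries optimised in a conductor-like polarizable continuum model of acetonitrile, in electronic energy.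

Where does the step lead once the saddle point is passed? The path ends with a -23.8 kcal/mol reaction energy at ωB97M-V/def2-TZVP//B3LYP-D3(BJ)/ma-def2-SVP (with p functions on hydrogen) in a conductor-like polarizable continuum model of acetonitrile, in electronic energy, between the minima at the two ends of the path. The calculation also arrives at a -27.9 kcal/mol reaction energy at B3LYP-D3(BJ)/ma-def2-SVP (with p functions on hydrogen) in a conductor-like polarizable continuum model of acetonitrile, in electronic energy, between the minima at the two ends of the path.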